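Let us start with what is on the board. The 4-pyridyl member is drawn as `CO[C:2](=[CH2:8])[O:7][CH2:4][C:5](c1ccncc1)=[CH2:3]>>CO[C:2]([CH2:8][CH2:3][C:5](c1ccncc1)=[CH2:4])=[O:7]`, and the bromo member as `CO[C:2]([O:7][CH2:4][C:5](Br)=[CH2:3])=[CH2:8]>>CO[C:2](=[O:7])[CH2:8][CH2:3][C:5](Br)=[CH2:4]`. Both have the same frame. C2 carries a methoxy group and O7, and it is joined by a double bond to the methylene end C8. O7 is bonded to C4, C4 to C5, and C5 is joined by a double bond to the methylene end C3. Reading across the arrow, C8-C3 forms and O7-C4 breaks. Around them, C2-O7 and C4-C5 rise to double bonds, while C8-C2 and C5-C3 drop to single bonds.

The one thing we change is the group on C5: a 4-pyridyl ring in one member, a bromine atom in the other. C5 stands next to C3, which gains a bond, and next to C4, which loses one.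

What should such a group do? The forecaster reasoned that the 4-pyridyl ring would conjugate with the reactant alkene and would help the delocalized transition state still more. It thought that the ring could spread unpaired character at C5 over its pi system. The forecaster judged that bromine would be a weak partner adding little delocalization. The forecaster expected the 4-pyridyl member to have the lower barrier, and it guessed how wide the gap to the bromo member would be.

We fix our terms here: energies are given in electronic energy at ωB97M-V/def2-TZVP//B3LYP-D3(BJ)/def2-SVP in the gas phase and a barrier is counted from the reactant at its lowest located minimum, unless something else is named. The blind forecast that the 4-pyridyl member would have the lower barrier holds: the barrier in electronic energy above the reactant at its lowest located minimum at ωB97M-V/def2-TZVP//B3LYP-D3(BJ)/def2-SVP in the gas phase for the bromo member, 25.0 kcal/mol, is higher than that for the 4-pyridyl member, 23.9 kcal/mol. On the size of the gap, the blind forecast of 1.5 kcal/mol for the gap by which the 4-pyridyl member would lie below the other, both barriers taken in electronic energy above the reactant at its lowest located minimum at ωB97M-V/def2-TZVP//B3LYP-D3(BJ)/def2-SVP in the gas phase, came out 0.4 kcal/mol too large, which counts as a hit. From one member to the other, the barrier in electronic energy above the reactant at its lowest located minimum at ωB97M-V/def2-TZVP//B3LYP-D3(BJ)/def2-SVP in the gas phase of the bromo member lies 1.1 kcal/mol above that of the 4-pyridyl member.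

Let us walk to the saddle points. In each member the reacting atoms form a ring of six atoms, a chair. For what comes next, by bond order is meant the Wiberg bond order in the IAO basis, at B3LYP-D3(BJ)/def2-SVP. We ask about the two bonds at the atoms beside C5, the forming C8-C3 and the breaking O7-C4. The two members are about the same in the C8-C3 distance, the O7-C4 distance, the share of its change in bond order that C8-C3 has made and the share of its change in bond order that O7-C4 has made, all at the transition state. And where on the path do these saddle points stand? The transition state is early in both members.

Where does each step end? The reaction energy in electronic energy between the reactant and the product, each at its lowest located minimum at ωB97M-V/def2-TZVP//B3LYP-D3(BJ)/def2-SVP in the gas phase for the 4-pyridyl member, -37.2 kcal/mol, and that for the bromo member, -37.4 kcal/mol, are about the same.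

One last look at the two barriers. The barrier in electronic energy above the reactant at its lowest located minimum at B3LYP-D3(BJ)/def2-SVP in the gas phase for the 4-pyridyl member, 20.5 kcal/mol, and that for the bromo member, 21.1 kcal/mol, are about the same.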